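Read the groups off the drawing first. In `Fc1ccc([N:8]=[N+:1]=[N-:9])cc1` the azide chain N8, N1, N9 hangs on a benzene ring through N8, and a fluorine stands para to that attachment. In `CO[C:6]#[C:3]C` the two carbons of the triple bond each carry one group: a methoxy group on C6, bonded through its oxygen, and a methyl group on C3. Neither alkyne carbon bears a hydrogen. The drawn product is `CO[c:6]1[n:9][n:1][n:8](-c2ccc(F)cc2)[c:3]1C`. The step drawn here, read from left to right, is a 1,3-dipolar cycloaddition of an azide to an alkyne.

N8 is the azide nitrogen bonded to the aryl ring, N1 the central nitrogen with the formal plus charge, N9 the terminal nitrogen with the formal minus charge. Two bonds form between the two molecules. N8-C3 is the new bond from the aryl-bearing nitrogen to the methyl-bearing carbon, and N9-C6 is the new bond from the terminal nitrogen to the methoxy-bearing carbon. C3-C6, the triple bond of the alkyne, drops to a double bond. New in the product is a neutral five-membered ring of three nitrogens and two carbons, a triazole, and the formal charges of the azide are gone.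

Gas phase, electronic energies, barriers from the complex of the two partners; the geometries come from B3LYP-D3(BJ)/def2-SVP. The barrier of this step: 31.3 kcal/mol at M06-2X/def2-TZVP; 28.3 kcal/mol at ωB97M-V/def2-TZVP; the move, -3.0 kcal/mol. The 34 steps of its class computed alike show -2.3 kcal/mol in the median for that change, eight of ten between -2.7 kcal/mol and -1.9 kcal/mol: this step lies under the lower end of that span. The rule to carry over to a next step of this class computed alike: barrier at M06-2X/def2-TZVP plus the class's median gives the barrier at ωB97M-V/def2-TZVP, within 0.4 kcal/mol for eight of ten or more of the steps counted. For this step the sum of 31.3 kcal/mol and the median is 29.0 kcal/mol; the barrier at ωB97M-V/def2-TZVP is 28.3 kcal/mol, 0.7 kcal/mol away, outside the allowance; without the median the distance is 3.0 kcal/mol. The 34 steps counted include this step.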